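A: Start from the reactant, `[H]/N=C1\CN=CN1`, with labels `[H]/N=C1/N[CH:4]=[N:3][CH2:7]1`. It is a five-membered ring. C7 is the saturated ring carbon and carries H7. On one side C7 is bonded to the ring nitrogen N3, on the other to the ring carbon that bears the exocyclic imino group. N3 is drawn with a double bond to C4, and C4 is bonded to a ring nitrogen that carries a hydrogen.

B: And the product?

A: The product with labels is `[NH-]c1[nH][cH+:4][nH:3][cH:7]1`. The former H7 now stands on N3. The exocyclic nitrogen is drawn with a negative formal charge and C4 with a positive one. Two bonds are redrawn: C7-H7 breaks and N3-H7 forms. C7 and N3 are direct neighbours, so the reacting atoms C7, N3 and H7 make a ring of three atoms at the transition state.

B: What would one expect from that alone?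

A: The forecaster reasoned that the hydrogen would have to bridge the bond between C7 and N3 with very acute angles. It expected the hydrogen to be poorly held by either atom at the top, and it expected a very high barrier for a shift with no helping partner. The forecaster judged that the charge separation in the product would offset what the conjugated ring gains. The transition state should then lie toward the product side.

B: And the course of the shift?

A: The forecaster pictured a single barrier with no intermediate. It thought that the bond from carbon to hydrogen would stretch first, being in its view the weaker and the more polarizable of the two. The bond from nitrogen to hydrogen was expected to form only once the bridging arrangement is reached.

B: Conventions, then the path.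

A: For the energies, the level is B3LYP-D3(BJ)/def2-SVP in the gas phase and the energies are given in electronic energy, unless something else is named; a barrier is counted from the minimum at the reactant end of the path. For the bonding measures, charges are IAO charges and bond orders are Wiberg bond orders in the IAO basis.

B: Where does H7 stand on the reactant side of the climb?

A: The calculation gives a point there: at 21% of the stretch of the path in which the bonds change the electronic energy at B3LYP-D3(BJ)/def2-SVP in the gas phase is 38.3 kcal/mol above the minimum at the reactant end of the path, with N3-H7 at 1.46 Å (bond order 0.11), C7-H7 at 1.18 Å (0.77).

B: Next I would look for the top. Where does it lie?

A: By the calculation, the transition state lies at 60% of the stretch of the path in which the bonds change. On the position, the blind forecast that the transition state would be late holds: judged by how far the bond changes have come, the transition state is late.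

B: How high is it?

A: The calculation gives a barrier of 60.1 kcal/mol in electronic energy above the minimum at the reactant end of the path at B3LYP-D3(BJ)/def2-SVP in the gas phase. A single-point energy on the same geometry gives a barrier of 62.6 kcal/mol in electronic energy above the minimum at the reactant end of the path at ωB97M-V/def2-TZVP//B3LYP-D3(BJ)/def2-SVP in the gas phase.

B: And against the guess?

A: On the height, the blind forecast of 62.0 kcal/mol for the barrier in electronic energy above the minimum at the reactant end of the path at B3LYP-D3(BJ)/def2-SVP in the gas phase came out 1.9 kcal/mol too high, which counts as a hit.

B: Now the two bonds to H7. How do they compare at the top?

A: The calculation says that at the transition state, C7-H7 and N3-H7 are about equally far along. Along the path, C7-H7 is half changed at 49% of the stretch of the path in which the bonds change, and N3-H7 is half changed at 53% of that stretch.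

B: The verdict on the sequence?

A: The blind forecast that C7-H7 would change before N3-H7 along the path stays open: the calculation does not settle it.

B: Look beyond the top, where H7 should be watched against both atoms again.

A: There the calculation gives another point: at 73% of the stretch of the path in which the bonds change the electronic energy at B3LYP-D3(BJ)/def2-SVP in the gas phase is 57.7 kcal/mol above the minimum at the reactant end of the path, with N3-H7 at 1.10 Å (bond order 0.68), C7-H7 at 1.53 Å (0.18).

B: Does anything interrupt the path between the two ends?

A: On the shape of the path, the blind forecast that the path would run in one stage holds: the path runs in one stage.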